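Let us put the reaction on the board: `C[C@H:3]([NH:4]N)[CH2:8][OH:9]>>C[C@@H:3]([OH:9])[CH2:8][NH:4]N`. This drawing is what the forecaster could see, and it could also see the bonds that change, the level and the medium. What it could not see is any number of the calculation.

We read the drawing together. C3 carries a methyl group, and on the left it also carries N4, the inner nitrogen of a hydrazino group. Its neighbour C8 is a methylene carbon bearing the hydroxyl oxygen O9. On the right the two heteroatoms have traded places, with O9 on C3 and N4 on C8. So C3-N4 and C8-O9 break, while C8-N4 and C3-O9 form. Two bonds break, two bonds form, and nothing enters or leaves.

The forecaster pictured a double migration in which both groups would bridge the carbon-carbon bond at once. A four-membered arrangement of two carbons and two heteroatoms should result. It reasoned that each migrating atom would span two carbons with a single pair of electrons. It judged these orbital demands poor. The forecaster thought the hydroxyl oxygen an especially reluctant bridging atom. It thought the hydrazino nitrogen a somewhat better partner. It assumed that neither group would find a neighbouring pi system to help. The forecaster expected no help from a solvent either. It concluded that the barrier would stand beyond thermal reach. The forecaster judged the two isomers nearly equal in stability. It expected the transition state to sit near the middle of the path. The forecaster expected two partial carbon-oxygen bonds at that point, each stretched beyond a normal single bond. It guessed the bond to C3 to be slightly longer than the bond to C8.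

We turn to the calculation, and we fix the convention on the board: what follows is electronic energy at M06-2X/def2-TZVP on geometries from B3LYP-D3(BJ)/def2-SVP in the gas phase wherever nothing else is named, with each barrier counted from the minimum at the reactant end of the path. How high is the saddle point? The barrier in electronic energy above the minimum at the reactant end of the path in the gas phase, always with the saddle point and the minima on both sides as optimised at B3LYP-D3(BJ)/def2-SVP, comes to 91.5 kcal/mol at B3LYP-D3(BJ)/def2-SVP, 90.5 kcal/mol at ωB97M-V/def2-TZVP and 93.6 kcal/mol at M06-2X/def2-TZVP. The blind forecast of 62.0 kcal/mol for the barrier in electronic energy above the minimum at the reactant end of the path at M06-2X/def2-TZVP//B3LYP-D3(BJ)/def2-SVP in the gas phase was 31.6 kcal/mol too low.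

How do the two ends of the step compare? The step comes with a -0.6 kcal/mol reaction energy in electronic energy between the minima at the two ends of the path at M06-2X/def2-TZVP//B3LYP-D3(BJ)/def2-SVP in the gas phase.

Now we draw the saddle point, the ring of four atoms that C3, C8, N4 and O9 make. We start with the oxygen and its new partner. The computed path ends with C3-O9 measuring 1.42 Å at the product end of the path and passes through C3-O9 measuring 2.15 Å at the transition state. The forecast of 1.98 Å for C3-O9 was 0.17 Å too short. On the C8 side the path opens with C8-O9 measuring 1.41 Å at the reactant end of the path and reaches C8-O9 measuring 2.09 Å at the transition state. The forecast of 1.92 Å for C8-O9 was 0.17 Å too short. C3-O9 at the transition state, 2.15 Å, is longer than C8-O9, 2.09 Å. The nitrogen completes the ring, and the optimised structure has C3-N4 measuring 1.80 Å at the transition state and C8-N4 measuring 1.75 Å.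

Lengths alone leave us wanting a second measure, so we add one to the board: by bond order is meant the Wiberg bond order in the IAO basis, by charge the IAO charge, at B3LYP-D3(BJ)/def2-SVP. The bond order of C8-O9 at the transition state, 0.28, is smaller than that of C3-N4, 0.55. The bond order of C8-N4 at the transition state, 0.59, is larger than that of C3-O9, 0.24.

What about the charges? On the oxygen we write a charge of -0.54 e on O9 at the reactant end of the path beside a charge of -0.83 e on O9 at the transition state. For the carbon receiving it we write a charge of 0.01 e on C3 at the reactant end of the path beside a charge of 0.10 e on C3 at the transition state.

How far has each bond come? C8-O9 stands at 74% of its change in bond order, while C3-O9 stands at 22% of its change in bond order. On the nitrogen side, C8-N4 stands at 57% of its change in bond order, and C3-N4 stands at 46% of its change in bond order. Along the path C8-O9 changes before C3-O9, and the path runs in one stage. The four forming and breaking bonds have made 50% of their change in bond order on average at the transition state. The blind forecast that the transition state would be central holds: this is a central transition state.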